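An exam answer opens with the question itself: how high is the barrier for the hydride to reach the aldehyde? The answer starts from the drawing of the step, which pairs a benzofuran aldehyde with a manganese hydride complex: `COc1ccc2oc(C)c([CH:5]=[O:7])c2c1.[MnH:8]<-1<-2(<-[C-]#[O+])(<-[P:3](c3ccccc3)(CC[NH:1]1CC[P:4]2(c1ccccc1)c1ccccc1)c1ccccc1)<-[C-]#[O+]>>COc1ccc2oc(C)c([CH2:5][O-:7])c2c1.[Mn+:8]<-1<-2(<-[C-]#[O+])(<-[C-]#[O+])<-[NH:1](CC[P:3]1(c1ccccc1)c1ccccc1)CC[P:4]2(c1ccccc1)c1ccccc1`. The source of both energies and geometries is OrbMol v2, a neural network potential. Read from the left of the drawing, the first partner is a benzofuran with a methoxy group on its benzene ring and a methyl group on its furan ring, and the aldehyde group, C5 bonded to O7, sits on the furan ring beside that methyl group. The second partner is the metal complex. In the starting complex Mn8 holds two carbon monoxide ligands and an amine pincer with two diphenylphosphino arms. Mn8 also carries H8, and N1 carries H1, a hydrogen on a secondary amine. The step is the shift of a hydride from a pincer complex of manganese to a carbonyl group, as far as the ion pair. As drawn, C5-H8 forms while Mn8-H8 breaks. On the far side of the drawing O7 carries a negative charge, Mn8 carries a positive charge, and H1 stays on N1.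

Several matters stay open in the drawing. Which spin state does the metal hold along the way? All three points were computed with paired spins, as a singlet. Do the partners begin apart or together? The two molecules lie together as a single complex at the start. Where does O7 sit once it has taken up the charge? The step ends at an ion pair, in which O7 is held by H1 on N1. Where does H8 sit at the end? At the end H8 still bridges to Mn8, though no bond is drawn.

Now for the shape at the three points. No bond lengths are given for the start and the end, as too few were checked. The account of shape rests on the saddle point, beginning with the moving hydrogen. C5-H8 measures 1.57 Å at the saddle point, and at the transition state Mn8-H8 measures 1.69 Å. The second hydrogen in the story is H1. N1-H1 is 1.04 Å in the transition structure, and O7···H1 is 1.70 Å at the saddle. O7-C5 reads 1.26 Å at the saddle point. The pincer frame completes the picture. Mn8-N1 comes to 2.13 Å at the saddle, and at the saddle point Mn8-P4 stands at 2.25 Å. Mn8-P3 is 2.24 Å at the saddle point.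

The energies come last. OrbMol v2 imitates ωB97M-V/def2-TZVPD, and a small network taught at that level on like steps corrected its electronic energies. The electronic energies contain no zero-point energy, and a hydrogen moves in this step. Counting starts at the starting minimum, with gas-phase electronic energy. Answering the opening question, the climb from the start to the saddle point crosses an 8.9 kcal/mol barrier. The barrier counts from a single arrangement and conformer of the partners, and a lower one is not ruled out. Counted from the start, the final form is 6.8 kcal/mol higher. In one direction, forward or back, the barrier lies near the error of the method. A last word sets the frame of the answer. This is one step of the cycle, from a complex treated as formed.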